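In `C[C:5](=O)[O:3]/[C:8](C)=[N:1]/c1ccccc1F>>C[C:5](=O)[N:1](c1ccccc1F)[C:8](C)=[O:3]` the bond to make is N1-C5 and the bond to break is O3-C5. As drawn, from left to right, this step is a Mumm rearrangement.

Note to self, reading the left side: this is one molecule, and O3 is a singly bonded oxygen bridging two carbons, C5 and C8. C5 is the carbon of an acetyl group, carrying a methyl group and a doubly bonded oxygen. C8 carries a methyl group of its own and is double-bonded to N1. N1 has one other substituent, a phenyl ring with a fluorine ortho to the ring carbon attached to N1. Now the right side: again one molecule, this time an imide, with N1 bonded to three carbons: C5, C8 and that ring carbon. C5 passes from O3 to N1. C8-N1 drops to a single bond, and C8-O3 rises to a double bond. O3 is then the carbonyl oxygen of a second acetyl group, built on C8 and its methyl group. Both acetyl groups of the product hang on N1, and the oxygen that bridged them on the left is gone as a bridge.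

By reaction energy is meant the difference between the reactant and the product, each at its lowest located minimum; the energies are electronic, in the gas phase; the two levels differ in how the energy is computed, not in the structures: the geometries are those of B3LYP-D3(BJ)/def2-SVP. For this step the calculation gives a reaction energy of -12.6 kcal/mol at B3LYP/def2-SVP and of -14.5 kcal/mol at B3LYP-D3(BJ)/def2-SVP: a shift of -1.9 kcal/mol. Within the class, over 147 counted steps, the same change of level shifts the reaction energy by -2.5 kcal/mol in the median, by -3.3 kcal/mol to -1.1 kcal/mol in eight of ten; among those counted, this step lies inside that span. Given a further step of the class, its reaction energy at B3LYP/def2-SVP less 2.5 kcal/mol stands for the one at B3LYP-D3(BJ)/def2-SVP, give or take 1.4 kcal/mol, that span's farthest reach from its median; it is the shift's spread that the margin measures: how near either level comes to the true value is another matter. On this step: -12.6 kcal/mol less 2.5 kcal/mol gives -15.1 kcal/mol, where B3LYP-D3(BJ)/def2-SVP gives -14.5 kcal/mol; the two values lie 0.6 kcal/mol apart, inside the margin.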